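The question is how high the barrier of this step lies, how long the two forming bonds are at the transition state and what that transition state looks like. The forecaster could see the structures, the bonds that change, the level and the medium; it could see no number of the calculation.

The step under discussion is `O=c1o[cH:6][cH:1][cH:9][cH:7]1.O=C[C:3](F)=[CH2:2]>>O=C[C@@:3]1(F)[C@@H:6]2OC(=O)[C@@H:7]([CH:9]=[CH:1]2)[CH2:2]1`. As drawn, from left to right, this step is a Diels-Alder reaction of a 2-pyrone with an alkene. Partner A is `O=c1[cH:7][cH:9][cH:1][cH:6]o1`, which bears C1, C6, C7 and C9, and partner B is `[CH2:2]=[C:3](F)C=O`, which bears C2 and C3. Two new bonds form, C7-C2 and C6-C3. C2-C3 drops to a single bond, C9-C1 rises to a double bond, and C7-C9 and C1-C6 drop to single bonds. C6 stands next to the ring oxygen, C7 stands next to the ring carbonyl, and C3 carries both the fluorine and the aldehyde group.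

The forecaster reasoned that the aldehyde group would withdraw electron density mainly from C2. It reasoned that the lone pair of the ring oxygen would push density toward C7. C7 should then reach for C2, and C7-C2 should be clearly the shorter forming bond, near a typical forming-bond length. The forecaster expected C6-C3 to stay clearly longer because it must form at the substituted carbon that carries fluorine. The forecaster judged that partner A would react reluctantly because the step would spend its ring conjugation. It thought partner B would be a good acceptor. The forecaster inferred a barrier from these two points, counted from the complex of the two partners. The forecaster concluded that the two forming bonds would put the transition state in the central region.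

Now the calculation. The saddle point carries a single imaginary frequency of 525i cm-1. Of the stretching of the two forming bonds in the imaginary mode, C7-C2 makes up 71%, and of the stretching of the two forming bonds in the imaginary mode, C6-C3 makes up 29%. The optimised structure has C7-C2 at 2.00 Å at the transition state. The forecast of 2.12 Å for C7-C2 proved 0.12 Å too long, which counts as a hit. For the other forming bond the saddle point shows C6-C3 at 2.41 Å, and the forecast of 2.48 Å for C6-C3 proved 0.07 Å too long, which counts as a hit. The path ends with C7-C2 at 1.56 Å at the product end of the path and C6-C3 at 1.56 Å.

For the bonding at this point, by bond order is meant the Wiberg bond order in the IAO basis, by charge the IAO charge, at B3LYP-D3(BJ)/def2-SVP. The bond order of C6-C3 at the transition state, 0.26, is smaller than that of C7-C2, 0.51. In partner A the ring shows a C9-C1 bond order of 1.49 at the transition state, a C7-C9 bond order of 1.28 and a C1-C6 bond order of 1.38. In partner B the calculation has a C2-C3 bond order of 1.35. C7-C2 has covered 52% of the way to its product bond order, and C6-C3 has covered 27% of the way to its product bond order. The two forming bonds have made 40% of their change in bond order on average. Between the forming bonds the saddle point shows a synchronicity of 0.69 at the transition state. The blind forecast that the transition state would be central does not hold: this is an early transition state.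

For the energies, unless something else is named, barriers are counted from the complex of the two partners and given in electronic energy, in the gas phase, at PBE0-D3(BJ)/def2-TZVP//B3LYP-D3(BJ)/def2-SVP. Both partners pay for their new shapes, and the electronic distortion energy of partner A at B3LYP-D3(BJ)/def2-SVP in the gas phase, 20.3 kcal/mol, is larger than that of partner B, 12.4 kcal/mol. Against this stands an electronic interaction energy of -18.7 kcal/mol between the two distorted partners at the transition state at B3LYP-D3(BJ)/def2-SVP in the gas phase. Over the whole step the calculation gives a -23.0 kcal/mol reaction energy at PBE0-D3(BJ)/def2-TZVP//B3LYP-D3(BJ)/def2-SVP in the gas phase, in electronic energy, between the minima at the two ends of the path. The climb to the saddle point comes out as a 13.9 kcal/mol barrier at B3LYP-D3(BJ)/def2-SVP in the gas phase, in electronic energy, above the separated molecules. The barrier asked about is an 18.8 kcal/mol barrier at PBE0-D3(BJ)/def2-TZVP//B3LYP-D3(BJ)/def2-SVP in the gas phase, in electronic energy, above the complex of the two partners. The blind forecast of 19.5 kcal/mol for the barrier in electronic energy above the complex of the two partners at PBE0-D3(BJ)/def2-TZVP//B3LYP-D3(BJ)/def2-SVP in the gas phase proved 0.7 kcal/mol too high, which counts as a hit.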